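How high is the barrier of the step `C[C:8](C)=[N+:3]=[N-:2].CC(=O)N(C)C[C:7]#[CH:5]>>CC(=O)N(C)C[C:7]1=[CH:5][N:2]=[N:3][C:8]1(C)C`, given that one saddle point can be quoted as several correct numbers? On the diazo side, C8 carries two methyl groups, and N3 joins it to the terminal nitrogen N2. On the alkyne side, C5 is the terminal carbon with its hydrogen, and C7 carries a methylene group that leads to an amide nitrogen. C8-C7 and N2-C5 form, and the product holds a five-membered ring of C7, C5, N2, N3 and C8. C8-N3 drops to a single bond and C7-C5 drops to a double bond.

As drawn, from left to right, this step is a 1,3-dipolar cycloaddition of a diazo compound to an alkyne.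

The forecaster reasoned that the two methyl groups would make C8 strongly nucleophilic. The forecaster judged the alkyne to be essentially unactivated. The forecaster expected the pairing of C8 with C7 to push the two methyl groups against the substituent on C7. It expected a barrier above that of a diazo compound adding to a bare alkyne. For the reaction energy, the forecaster reasoned that two pi bonds would give way to two new single bonds. It expected a release of energy, with the ring carbon and its two methyl groups taking some of it back.

Now the numbers: here the level is ωB97M-V/def2-TZVP//B3LYP-D3(BJ)/def2-SVP in the gas phase, energies are told in electronic energy and a barrier is measured from the separated molecules, save where something else is named. The calculation assigns the step a barrier that comes to 10.4 kcal/mol in electronic energy above the separated molecules at ωB97M-V/def2-TZVP//B3LYP-D3(BJ)/def2-SVP in the gas phase. The blind forecast of 19.0 kcal/mol for the barrier in electronic energy above the separated molecules at ωB97M-V/def2-TZVP//B3LYP-D3(BJ)/def2-SVP in the gas phase proved 8.6 kcal/mol too high.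

The next kind of energy leaves the step with a barrier that comes to 11.9 kcal/mol in electronic energy with zero-point energy above the separated molecules at ωB97M-V/def2-TZVP//B3LYP-D3(BJ)/def2-SVP in the gas phase. Enthalpy comes next, with a barrier that comes to 11.1 kcal/mol in enthalpy above the separated molecules at ωB97M-V/def2-TZVP//B3LYP-D3(BJ)/def2-SVP in the gas phase. Free energy then brings a barrier that comes to 25.2 kcal/mol in free energy (harmonic, 1 atm) above the separated molecules at ωB97M-V/def2-TZVP//B3LYP-D3(BJ)/def2-SVP in the gas phase. A different treatment of the low modes gives a barrier that comes to 25.6 kcal/mol in free energy (low modes after Grimme, 1 atm) above the separated molecules at ωB97M-V/def2-TZVP//B3LYP-D3(BJ)/def2-SVP in the gas phase.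

The standard state of a dissolved species is the reference concentration at which its free energy is quoted, and it is stated in moles per litre. With that reference the step carries a barrier that comes to 23.3 kcal/mol in free energy (harmonic, 1 M) above the separated molecules at ωB97M-V/def2-TZVP//B3LYP-D3(BJ)/def2-SVP in the gas phase.

The geometries can stay while the level changes. On the geometries optimised at B3LYP-D3(BJ)/def2-SVP, the saddle point's and those of the minima on both sides, the barrier in electronic energy above the separated molecules in the gas phase comes to 6.7 kcal/mol at B3LYP-D3(BJ)/def2-SVP, 5.4 kcal/mol at B3LYP-D3(BJ)/6-31G(d), 9.0 kcal/mol at PBE0-D3(BJ)/def2-TZVP, 12.4 kcal/mol at ωB97X-D/def2-TZVP and 10.4 kcal/mol at ωB97M-V/def2-TZVP.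

The surroundings of the molecules are the last thing to vary. The barrier, counted from the separated molecules, rises by 1.9 kcal/mol on the way from the gas phase into the SMD (solvation model based on density) continuum model of toluene, at B3LYP-D3(BJ)/def2-SVP, in electronic energy, and the barrier, counted from the separated molecules, rises by 2.8 kcal/mol on the way from the gas phase into the SMD (solvation model based on density) continuum model of acetonitrile, at B3LYP-D3(BJ)/def2-SVP, in electronic energy.

The step leads to the product ring. The path has a reaction energy that comes to -57.0 kcal/mol in electronic energy between the minima at the two ends of the path at ωB97M-V/def2-TZVP//B3LYP-D3(BJ)/def2-SVP in the gas phase. The step has a reaction energy that comes to -63.1 kcal/mol in electronic energy between the separate, relaxed molecules of the two sides at ωB97M-V/def2-TZVP//B3LYP-D3(BJ)/def2-SVP in the gas phase. The blind forecast of -42.0 kcal/mol for the reaction energy in electronic energy between the separate, relaxed molecules of the two sides at ωB97M-V/def2-TZVP//B3LYP-D3(BJ)/def2-SVP in the gas phase proved 21.1 kcal/mol too high.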